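How can one saddle point have several barriers, and which of them do I quote?

Start with the bonds that have to be made and broken in `C[SiH:7](C)[CH2:9]/[CH:4]=[CH:1]/C(F)(F)F>>C[SiH:7](C)[C@H:1](C(F)(F)F)[CH:4]=[CH2:9]`: Si7-C1 forms and Si7-C9 breaks. Silicon, with its two methyl groups and its hydrogen, begins on the methylene carbon C9 and ends on C1, the carbon that carries the trifluoromethyl group. The chain of three carbons, C9, C4 and C1, rearranges as well: C9-C4 rises to a double bond and C4-C1 drops to a single bond. C1 comes out as a stereocentre, bearing silicon, the trifluoromethyl group, a hydrogen and a vinyl group.

The step drawn here, read from left to right, is a 1,3-silyl shift of an allylsilane.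

Now to your question. One saddle point can carry several correct numbers, each with its own conditions, and we can take them in order. From which point is the climb counted? What happens to the number when the geometries stay put and the level of theory changes? What does a surrounding medium do to it? Where does the step lead?

We need a convention before any energy. The level is ωB97M-V/def2-TZVP//B3LYP-D3(BJ)/def2-SVP in the gas phase and the energies are given in electronic energy, unless something else is named; a barrier is counted from the reactant at its lowest located minimum. With that settled, the calculation finds a barrier in electronic energy above the reactant at its lowest located minimum at ωB97M-V/def2-TZVP//B3LYP-D3(BJ)/def2-SVP in the gas phase that comes to 47.5 kcal/mol. The path has a minimum at its reactant end, and this is a starting point of its own. Counted from there, the saddle point has a barrier in electronic energy above the minimum at the reactant end of the path at ωB97M-V/def2-TZVP//B3LYP-D3(BJ)/def2-SVP in the gas phase that comes to 47.4 kcal/mol.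

Now hold the geometries fixed and vary only the level. On the geometries optimised at B3LYP-D3(BJ)/def2-SVP, the saddle point's and those of the minima on both sides, the barrier in electronic energy above the reactant at its lowest located minimum in the gas phase comes to 49.0 kcal/mol at B3LYP-D3(BJ)/def2-SVP, 50.1 kcal/mol at B3LYP/6-31G(d), 47.1 kcal/mol at PBE0-D3(BJ)/def2-SVP, 45.9 kcal/mol at PBE0-D3(BJ)/def2-TZVP and 47.5 kcal/mol at ωB97M-V/def2-TZVP. Each of these can also be read as a shift against the level of the geometries. Taken singly, going from B3LYP-D3(BJ)/def2-SVP to B3LYP/6-31G(d)//B3LYP-D3(BJ)/def2-SVP, in electronic energy in the gas phase, raises the barrier, counted from the reactant at its lowest located minimum, by 1.1 kcal/mol. Next, going from B3LYP-D3(BJ)/def2-SVP to PBE0-D3(BJ)/def2-SVP//B3LYP-D3(BJ)/def2-SVP, in electronic energy in the gas phase, lowers the barrier, counted from the reactant at its lowest located minimum, by 1.9 kcal/mol. Then going from B3LYP-D3(BJ)/def2-SVP to PBE0-D3(BJ)/def2-TZVP//B3LYP-D3(BJ)/def2-SVP, in electronic energy in the gas phase, lowers the barrier, counted from the reactant at its lowest located minimum, by 3.1 kcal/mol.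

Two solvents come last, each with two continuum treatments. Going from the gas phase to a conductor-like polarizable continuum model of acetonitrile at B3LYP-D3(BJ)/def2-SVP, in electronic energy, lowers the barrier, counted from the reactant at its lowest located minimum, by 1.2 kcal/mol, and going from the gas phase to the SMD (solvation model based on density) continuum model of acetonitrile at B3LYP-D3(BJ)/def2-SVP, in electronic energy, lowers the barrier, counted from the reactant at its lowest located minimum, by 1.2 kcal/mol. The other solvent gives a pair of its own: going from the gas phase to a conductor-like polarizable continuum model of toluene at B3LYP-D3(BJ)/def2-SVP, in electronic energy, moves the barrier, counted from the reactant at its lowest located minimum, by 0.7 kcal/mol, which counts as about the same, and going from the gas phase to the SMD (solvation model based on density) continuum model of toluene at B3LYP-D3(BJ)/def2-SVP, in electronic energy, moves the barrier, counted from the reactant at its lowest located minimum, by 0.3 kcal/mol, which counts as about the same.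

The step ends in `C=C[C@H]([SiH](C)C)C(F)(F)F`. The reaction has a reaction energy in electronic energy between the minima at the two ends of the path at ωB97M-V/def2-TZVP//B3LYP-D3(BJ)/def2-SVP in the gas phase that comes to 0.5 kcal/mol. It also has a reaction energy in electronic energy between the minima at the two ends of the path at B3LYP-D3(BJ)/def2-SVP in the gas phase that comes to 0.4 kcal/mol.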